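In `N#C[C@H]1CN1` a cyano group hangs on a carbon of a saturated ring made of two carbons and one nitrogen. With labels the molecule reads `C1N[C@H:8]1[C:7]#[N:5]`. C8 is the ring carbon that carries the cyano group; it is a stereocentre with one hydrogen, and its ring neighbours are the ring nitrogen, which bears a hydrogen, and a methylene carbon. C7 is the cyano carbon, bonded to C8 and triply bonded to the terminal nitrogen N5. The product `C1N[C@H:8]1[N+:5]#[C-:7]` keeps the ring and the stereocentre as drawn, but the two-atom unit is attached the other way round. N5 now sits on C8 and carries a formal positive charge, while C7 is terminal and carries a formal negative charge. The triple bond between C7 and N5 is drawn in both structures. Two bonds change in the step: C7-C8 breaks and N5-C8 forms. No other atom of the molecule takes part. The two-atom unit has to swing round on C8, and at the saddle point the reacting atoms C8, C7 and N5 form a ring of three atoms.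

Two questions are open once the structures have been read. How high is the barrier for turning the unit round? How much does that number move when the level of theory is changed while the geometries stay as they are? An energy convention is needed at this point: what follows is electronic energy at B3LYP-D3(BJ)/def2-SVP in the gas phase wherever nothing else is named, with each barrier counted from the minimum at the reactant end of the path. The saddle point and the two minima were optimised at that level, and every other level enters as a single point on those same structures. For the climb from `N#C[C@H]1CN1` the calculation gives a 63.1 kcal/mol barrier in electronic energy above the minimum at the reactant end of the path at B3LYP-D3(BJ)/def2-SVP in the gas phase. The product end of the path is reached with a reaction energy of 19.0 kcal/mol in electronic energy between the minima at the two ends of the path at B3LYP-D3(BJ)/def2-SVP in the gas phase.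

The nearest relative of the geometry's own level is the same method with the dispersion term left out. There the calculation gives a 63.4 kcal/mol barrier in electronic energy above the minimum at the reactant end of the path at B3LYP/def2-SVP//B3LYP-D3(BJ)/def2-SVP in the gas phase, along with a reaction energy of 19.2 kcal/mol in electronic energy between the minima at the two ends of the path at B3LYP/def2-SVP//B3LYP-D3(BJ)/def2-SVP in the gas phase. On the size of this change, at B3LYP-D3(BJ)/def2-SVP, in electronic energy, the D3(BJ) dispersion term moves the barrier, counted from the minimum at the reactant end of the path, by 0.4 kcal/mol, which counts as about the same.

Next come the two levels that carry the triple-zeta basis set. One of them yields a 59.7 kcal/mol barrier in electronic energy above the minimum at the reactant end of the path at M06-2X/def2-TZVP//B3LYP-D3(BJ)/def2-SVP in the gas phase. Against the starting value, in electronic energy in the gas phase, the change from B3LYP-D3(BJ)/def2-SVP to M06-2X/def2-TZVP//B3LYP-D3(BJ)/def2-SVP lowers the barrier, counted from the minimum at the reactant end of the path, by 3.4 kcal/mol. For the energy between the two ends this level gives a reaction energy of 19.1 kcal/mol in electronic energy between the minima at the two ends of the path at M06-2X/def2-TZVP//B3LYP-D3(BJ)/def2-SVP in the gas phase. The other one yields a 58.7 kcal/mol barrier in electronic energy above the minimum at the reactant end of the path at ωB97M-V/def2-TZVP//B3LYP-D3(BJ)/def2-SVP in the gas phase, and with it a reaction energy of 19.4 kcal/mol in electronic energy between the minima at the two ends of the path at ωB97M-V/def2-TZVP//B3LYP-D3(BJ)/def2-SVP in the gas phase. Set against the geometry's own level, in electronic energy in the gas phase, the change from B3LYP-D3(BJ)/def2-SVP to ωB97M-V/def2-TZVP//B3LYP-D3(BJ)/def2-SVP lowers the barrier, counted from the minimum at the reactant end of the path, by 4.4 kcal/mol.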